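Bonds to be broken and made in `OC[C@@H:7]1[O:9][CH2:1][CH2:5]1>>[CH2:1]=[CH2:5].OC[CH:7]=[O:9]`: C7-C5 and C1-O9 break, while C5-C1 and C7-O9 each rise to a double bond. The bonds that change in this step: a carbon-carbon bond breaks, a carbon-oxygen bond breaks, a carbon-carbon single bond becomes a double bond and a carbon-oxygen single bond becomes a double bond; the members of its class, steps that start from one molecule, drawn from two public data sets and recomputed here, share this pattern. The sorting looks at the changing bonds and at which of them share an atom, at nothing beyond in the molecule; the members hold up to 9 non-hydrogen atoms. The reactant is a substituted oxetane, a saturated four-membered ring in which O9 links C7 to C1 and C5 closes the circuit between C1 and C7. C7 is the one substituted ring carbon: it carries a hydroxymethyl group and one hydrogen, and it is a stereocentre as drawn. The hydroxyl group of that substituent stands on an unlabelled carbon outside the ring. C1 and C5 are methylene carbons, each with two hydrogens. O9 is an ether oxygen bonded to C7 and C1, and no atom in the molecule carries a formal charge. The two bonds that break lie on opposite sides of the ring, and one molecule gives two. New are ethene, whose C1 and C5 each bear two hydrogens, and hydroxyacetaldehyde, whose C7 is an aldehyde carbon with one hydrogen and the hydroxymethyl group, and whose O9 is the carbonyl oxygen. The stereocentre at C7 is gone. In this class one molecule passes through the saddle point; level, geometries and harmonic frequencies: B3LYP-D3(BJ)/def2-SVP, gas phase; both barriers count from the minimum at the reactant end of the path. The energy that vibrations keep at absolute zero, the zero-point energy, differs between starting point and saddle point: that difference is added to the electronic barrier. For this step the calculation gives 63.7 kcal/mol in electronic energy and 59.9 kcal/mol with zero-point energy: its correction is -3.8 kcal/mol. 90 of this class's steps give a median correction of -3.1 kcal/mol; their middle four fifths span -4.0 kcal/mol to -2.4 kcal/mol; the step told here lies inside that range. Taking 3.1 kcal/mol off the electronic barrier of each of these steps gave the one with zero-point energy to within 0.9 kcal/mol in at least four cases in five: the margin to keep. Applied here the rule yields 60.6 kcal/mol, the calculation 59.9 kcal/mol; that leaves 0.7 kcal/mol, which is inside the margin.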